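When an azide adds across an unsymmetrical alkene, which end of the azide comes to rest on the carbon that carries the trifluoromethoxy group? The azide here is `C=C[N:7]=[N+:4]=[N-:3]`, a chain of three nitrogens: N7 bears a vinyl group, N4 stands in the middle with a formal positive charge, and N3 is the terminal nitrogen with a formal negative charge. The alkene is `C/[CH:6]=[CH:2]\OC(F)(F)F`. Its two double-bond carbons differ in what they carry: C2 holds the trifluoromethoxy group through oxygen, and C6 holds a methyl group. Each alkene carbon has to take one end of the azide, N7 or N3, and that leaves two pairings.

One pairing is drawn as `C=C[N:7]=[N+:4]=[N-:3].C/[CH:6]=[CH:2]\OC(F)(F)F>>C=C[N:7]1[N:4]=[N:3][C@@H:2](OC(F)(F)F)[C@H:6]1C`. Here N7-C6 and N3-C2 are the two new bonds, and the carbon with the trifluoromethoxy group ends up next to the terminal nitrogen, N3. The other pairing is drawn as `C=C[N:7]=[N+:4]=[N-:3].C/[CH:6]=[CH:2]\OC(F)(F)F>>C=C[N:7]1[N:4]=[N:3][C@@H:6](C)[C@H:2]1OC(F)(F)F`. Its new bonds are N7-C2 and N3-C6, and the same carbon now stands next to N7, the substituted nitrogen, while the methyl-bearing carbon stands next to N3. Both products contain a ring of five atoms: N7, N4, N3, C6 and C2, with a double bond between N4 and N3 and the vinyl group still on N7. On each path C2-C6 drops to a single bond, and N7-N4 drops to a single bond as well. The two products are isomers and differ in the positions of the methyl and trifluoromethoxy groups on the ring.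

Three questions stand open. What does each transition state look like? How high is each barrier? How do the two reaction energies compare?

Progress along a new bond is counted in its bond order, and bond orders are Wiberg bond orders in the IAO basis, at B3LYP-D3(BJ)/def2-SVP. Take the pairing of N7 with C6 and N3 with C2. At its transition state the reacting atoms form a ring of five atoms. Within that ring, N7-C6 stands at 33% of its change in bond order at the transition state of the trifluoromethoxy-bearing carbon at terminal nitrogen path, and N3-C2 stands at 37% of its change in bond order. The pairing of N7 with C2 and N3 with C6 also has a transition state in which the reacting atoms form a ring of five atoms. Within this ring, N7-C2 stands at 30% of its change in bond order at the transition state of the trifluoromethoxy-bearing carbon at substituted nitrogen path, and N3-C6 stands at 40% of its change in bond order.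

Next comes the height of each saddle point, and with it the setting, unless another is named: electronic energy, ωB97M-V/def2-TZVP//B3LYP-D3(BJ)/def2-SVP, the gas phase, with a barrier measured from the separated molecules. For the two saddle points, the calculation finds that going from the trifluoromethoxy-bearing carbon at substituted nitrogen path to the trifluoromethoxy-bearing carbon at terminal nitrogen path raises the barrier in electronic energy above the separated molecules at ωB97M-V/def2-TZVP//B3LYP-D3(BJ)/def2-SVP in the gas phase by 1.4 kcal/mol, from 21.6 kcal/mol to 23.0 kcal/mol. The trifluoromethoxy-bearing carbon at substituted nitrogen path is favoured over the trifluoromethoxy-bearing carbon at terminal nitrogen path, of the paths computed.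

How far has each ring closed at its saddle point? The mean share of their change in bond order that the two forming bonds have made at the transition state of the trifluoromethoxy-bearing carbon at substituted nitrogen path, 35%, and that at the transition state of the trifluoromethoxy-bearing carbon at terminal nitrogen path, 35%, are about the same. Where do the two saddle points lie along their paths? The transition state is early in both paths. Do the two new bonds of each path keep pace with each other? The synchronicity at the transition state of the trifluoromethoxy-bearing carbon at substituted nitrogen path, 0.86, is smaller than that at the transition state of the trifluoromethoxy-bearing carbon at terminal nitrogen path, 0.95.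

The two products remain to be compared. They hold the same ring atoms and the same substituents in swapped positions. The reaction energy in electronic energy between the separate, relaxed molecules of the two sides at ωB97M-V/def2-TZVP//B3LYP-D3(BJ)/def2-SVP in the gas phase on the trifluoromethoxy-bearing carbon at terminal nitrogen path, -31.4 kcal/mol, is higher than that on the trifluoromethoxy-bearing carbon at substituted nitrogen path, -35.0 kcal/mol. One further pair of barriers remains. The barrier in electronic energy above the separated molecules at B3LYP-D3(BJ)/def2-SVP in the gas phase on the trifluoromethoxy-bearing carbon at terminal nitrogen path, 16.5 kcal/mol, is higher than that on the trifluoromethoxy-bearing carbon at substituted nitrogen path, 14.6 kcal/mol.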